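Bonds to track in `c1ccc(C[C:3](=[CH2:8])[CH2:1][N:6]=[N+:9]=[N-:2])cc1>>c1ccc(C[C:3]([CH2:8][N:2]=[N+:9]=[N-:6])=[CH2:1])cc1`: N2-C8 forms and N6-C1 breaks. Reading the left side, N6 sits on C1, N9 stands in the centre of the azide chain and N2 is its free end; C3 carries the benzyl group and a double bond to C8. On the right, N2 sits on C8 and N6 is the free end. C1-C3 rises to a double bond. C3-C8 drops to a single bond. C3 keeps its benzyl group on both sides, and the phenyl ring is drawn alike throughout. The step drawn here, read from left to right, is a [3,3]-sigmatropic shift of an allylic azide (Winstein rearrangement). The molecules on the two sides of this step are the same, though atoms have changed places: the step is degenerate.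

Open points for later me: how high is the saddle point between these two ends? Which number do I write down as the barrier, once several levels sit on the same geometries? And what energy separates the two ends of the path?

The convention comes first: the level is ωB97M-V/def2-TZVP//B3LYP-D3(BJ)/def2-SVP in the gas phase, the energies are given in electronic energy and a barrier is counted from the reactant at its lowest located minimum, unless something else is named. Counted that way, the saddle point comes with a barrier of 28.7 kcal/mol above the reactant at its lowest located minimum, in electronic energy at ωB97M-V/def2-TZVP//B3LYP-D3(BJ)/def2-SVP in the gas phase.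

Now the same geometries, with the energy taken again at other levels: the barrier in electronic energy above the reactant at its lowest located minimum in the gas phase, always with the saddle point and the minima on both sides as optimised at B3LYP-D3(BJ)/def2-SVP, comes to 26.2 kcal/mol at B3LYP-D3(BJ)/def2-SVP, 26.0 kcal/mol at B3LYP/6-31G(d), 23.1 kcal/mol at B3LYP-D3(BJ)/6-31G(d), 27.2 kcal/mol at PBE0-D3(BJ)/def2-TZVP and 28.7 kcal/mol at ωB97M-V/def2-TZVP.

Each of these can also be held against the level that produced the geometries. For the first comparison, going from B3LYP-D3(BJ)/def2-SVP to B3LYP/6-31G(d)//B3LYP-D3(BJ)/def2-SVP, in electronic energy in the gas phase, moves the barrier, counted from the reactant at its lowest located minimum, by 0.2 kcal/mol: the two values count as about the same. For the second, going from B3LYP-D3(BJ)/def2-SVP to B3LYP-D3(BJ)/6-31G(d)//B3LYP-D3(BJ)/def2-SVP, in electronic energy in the gas phase, lowers the barrier, counted from the reactant at its lowest located minimum, by 3.1 kcal/mol. For the third, going from B3LYP-D3(BJ)/def2-SVP to PBE0-D3(BJ)/def2-TZVP//B3LYP-D3(BJ)/def2-SVP, in electronic energy in the gas phase, moves the barrier, counted from the reactant at its lowest located minimum, by 1.0 kcal/mol: the two values count as about the same.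

That leaves the two ends of the path. The geometry level reports a reaction energy of 0.0 kcal/mol between the minima at the two ends of the path, in electronic energy at B3LYP-D3(BJ)/def2-SVP in the gas phase. The home level reports a reaction energy of 0.0 kcal/mol between the minima at the two ends of the path, in electronic energy at ωB97M-V/def2-TZVP//B3LYP-D3(BJ)/def2-SVP in the gas phase.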